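Start at the reactant end of the path, with the sulfenate as drawn, `COCC[S:6][O:7][CH2:1][C:2]#[CH:4]`. Sulfur S6 carries a methoxyethyl chain on one side and oxygen O7 on the other. O7 is joined to the methylene carbon C1, C1 is joined to C2, and C2 is triple-bonded to the terminal carbon C4. Now put the two sides of the arrow next to each other: `COCC[S:6][O:7][CH2:1][C:2]#[CH:4]>>COCC[S@@:6]([CH:4]=[C:2]=[CH2:1])=[O:7]`.

The step drawn here, read from left to right, is a [2,3]-sigmatropic rearrangement of a propargylic sulfenate to an allenyl sulfoxide.

A word on the numbers to come: the bond orders are of Wiberg's kind, in the IAO basis.

Reading across the arrow, I count one bond that forms and one that breaks. C4-S6 is the new bond, joining the terminal carbon to sulfur. C1-O7 breaks, and the methylene carbon parts from oxygen. The three carbons change their bonds as well: C4-C2 drops to a double bond and C2-C1 rises to a double bond, which gives the allenyl group on sulfur. O7-S6 rises to a double bond in the sulfoxide as drawn. C2 stays joined to both C1 and C4, and S6 keeps its bond to the methoxyethyl chain. At the transition state the reacting atoms form a ring of five atoms: C1, C2, C4, S6 and O7. The path runs in one stage.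

The drawing alone leaves the height of the climb and the place of the transition state open. What follows is electronic energy at B3LYP-D3(BJ)/def2-SVP in the gas phase wherever nothing else is named, with each barrier counted from the minimum at the reactant end of the path.

C4, S6, C1 and O7 are the atoms to watch along the path. 3% into the stretch of the path in which the bonds change, the electronic energy at B3LYP-D3(BJ)/def2-SVP in the gas phase stands at 11.5 kcal/mol above the minimum at the reactant end of the path; C4-S6 is 2.90 Å long (bond order 0.04), C1-O7 is 1.47 Å long (0.89).

Where does the transition state lie? The transition state lies at 44% of the stretch of the path in which the bonds change.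

How much of the bond change is done at that point? The two forming and breaking bonds have made 48% of their change in bond order at the transition state, on average: by that measure (under 40% early, over 60% late) it is central; where it lies on the way, in per cent of the stretch, is another measure.

How high does the transition state stand? This path carries a barrier in electronic energy above the minimum at the reactant end of the path at B3LYP-D3(BJ)/def2-SVP in the gas phase that comes to 22.0 kcal/mol. Beside it stands a barrier in electronic energy above the minimum at the reactant end of the path at ωB97M-V/def2-TZVP//B3LYP-D3(BJ)/def2-SVP in the gas phase that comes to 23.2 kcal/mol.

Now look at C4-S6 and C1-O7 once more, on the product side of the transition state. 99% into the stretch of the path in which the bonds change, the electronic energy at B3LYP-D3(BJ)/def2-SVP in the gas phase stands at 8.5 kcal/mol above the minimum at the reactant end of the path; C4-S6 is 1.88 Å long (bond order 0.76), C1-O7 is 2.81 Å long (0.04).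

The point at 99% of that stretch is not the path's end: its energy stands 4.6 kcal/mol above the minimum at the product end of the path. The whole step comes with a 3.9 kcal/mol reaction energy in electronic energy between the minima at the two ends of the path at B3LYP-D3(BJ)/def2-SVP in the gas phase. Oxidised sulfur needs a larger basis than def2-SVP. B3LYP-D3(BJ)/def2-SVP puts this step's reaction energy too high: on the same geometries ωB97M-V/def2-TZVP gives -4.2 kcal/mol. In electronic energy the step is therefore downhill, not uphill.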